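Notes for later. The forecaster had the structures, the bonds that change, the level, the medium and the question; the numbers of the calculation stayed hidden from it. The drawing it worked from, and the one I start from here: `O=C1CC[N+:2](=[CH2:7])[N-:1]1.CS[C:3]#[CH:9]>>CS[C:3]1=[CH:9][CH2:7][N:2]2CCC(=O)[N:1]21`.

The step drawn here, read from left to right, is a 1,3-dipolar cycloaddition of an azomethine imine to an alkyne.

Partner A is `[CH2:7]=[N+:2]1CCC(=O)[N-:1]1`, which bears N1, N2 and C7, and partner B is `[CH:9]#[C:3]SC`, which bears C3 and C9.

Reading the drawing first. Partner A is a five-membered ring made of N1, N2, a carbonyl carbon and two methylene groups. N2 carries the positive formal charge and N1 the negative one, and N1 sits next to the carbonyl carbon. C7 is a methylene end outside the ring, double-bonded to N2. Partner B is a terminal alkyne: C3 bears the methylthio group and C9 bears the hydrogen. The new bonds are C7-C9 and N1-C3. C7-N2 drops to a single bond. C3 and C9 are joined by a triple bond in partner B and by a double bond in the product. The product has two rings sharing the nitrogen-nitrogen bond.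

Now the forecaster's line of thought. The forecaster pictured C7 as the electrophilic end of partner A and N1 as its nucleophilic end. It reasoned that the sulfur lone pair would push electron density onto C9, and that C3 would be left as the electrophilic end of partner B. Each new bond should then pair a nucleophile with an electrophile. The forecaster argued that the carbonyl next to N1 would temper its nucleophilicity. N1-C3 should therefore lag at the transition state, and C7-C9 should be the shorter of the two distances there. The forecaster judged the step strongly exothermic, since pi bonds would give way to new single bonds. From that it concluded that the transition state would lie early on the path. The forecaster reasoned that the matched pairing should lower the barrier, and it guessed a figure counted from the complex of the two partners.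

Now to the calculation. Unless something else is named, barriers are counted from the complex of the two partners and given in enthalpy, in the gas phase, at ωB97M-V/def2-TZVP//B3LYP-D3(BJ)/def2-SVP.

How high is the step? For this pair the calculation gives a barrier of 15.6 kcal/mol in enthalpy above the complex of the two partners at ωB97M-V/def2-TZVP//B3LYP-D3(BJ)/def2-SVP in the gas phase. The blind forecast of 16.0 kcal/mol for the barrier in enthalpy above the complex of the two partners at ωB97M-V/def2-TZVP//B3LYP-D3(BJ)/def2-SVP in the gas phase lies 0.4 kcal/mol over the calculated value and counts as a hit.

The step as a whole comes to a reaction energy of -47.7 kcal/mol in enthalpy between the minima at the two ends of the path at ωB97M-V/def2-TZVP//B3LYP-D3(BJ)/def2-SVP in the gas phase.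

Next, the partners at the saddle point. The electronic distortion energy of partner A at B3LYP-D3(BJ)/def2-SVP in the gas phase, 10.5 kcal/mol, is larger than that of partner B, 9.0 kcal/mol. Beside those two numbers stands an electronic interaction energy of -19.1 kcal/mol between the two distorted partners at the transition state at B3LYP-D3(BJ)/def2-SVP in the gas phase. On the orbital side, the gap from the HOMO of partner A to the LUMO of partner B at B3LYP-D3(BJ)/def2-SVP, 6.1 eV, is larger than the gap from the HOMO of partner B to the LUMO of partner A at B3LYP-D3(BJ)/def2-SVP, 4.5 eV.

What does the saddle point look like? The optimised structure has a C7-C9 distance of 2.11 Å at the transition state. The forecast of 2.20 Å for C7-C9 is 0.09 Å longer than the calculated value and counts as a hit. The same structure has an N1-C3 distance of 2.62 Å. The forecast of 2.35 Å for N1-C3 is 0.27 Å shorter than the calculated value. For scale, the path ends with a C7-C9 distance of 1.51 Å at the product end of the path and an N1-C3 distance of 1.40 Å.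

By bond order is meant the Wiberg bond order in the IAO basis, by charge the IAO charge, at B3LYP-D3(BJ)/def2-SVP.

The charge passing between the partners is the next thing to check. Partner A has taken up 0.03 e of charge at the transition state, and partner B has given up 0.03 e of charge at the transition state.

How far have the bonds come at that point? The two forming bonds show C7-C9 with a bond order of 0.37 at the transition state and N1-C3 with a bond order of 0.15. The bonds already present in the partners stand at C7-N2 with a bond order of 1.40 and C9-C3 with a bond order of 2.42. C7-C9 has made 36% of its change in bond order, and N1-C3 has made 15% of its change in bond order. The two forming bonds have made 25% of their change in bond order on average. On where the saddle point sits along the path, the blind forecast that the transition state would be early holds: the saddle point is early.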